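`COC(=O)[C@@:6]12C[C@@H](C3CC3)[C@@H:3]([CH:5]=[CH:2]1)[O:9][C:8]2=O`

Which bonds change when this bridged molecule loses carbon dioxide, and what barrier does the step have?

A methyl ester group sits on C6 and a cyclopropyl group sits on the carbon next to C3 in the reaction `COC(=O)[C@@:6]12C[C@@H](C3CC3)[C@@H:3]([CH:5]=[CH:2]1)[O:9][C:8]2=O>>COC(=O)[C:6]1=[CH:2][CH:5]=[CH:3][C@H](C2CC2)C1.O=[C:8]=[O:9]`. The step drawn here, read from left to right, is a retro-Diels-Alder loss of carbon dioxide from the bicyclic adduct of a 2-pyrone and an alkene.

Let us go through the reactant patiently. It is a bicycle with C6 and C3 as its bridgeheads, and three two-atom bridges join them. One bridge is C2 and C5, joined by a double bond. One is the lactone bridge of C8 and O9, in which C8 also carries a carbonyl oxygen. The third is a methylene carbon on C6 bonded to the methine carbon that bears the cyclopropyl group, and that methine carbon is bonded to C3. C3 itself carries one hydrogen.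

Now the changes. C6-C8 breaks and C3-O9 breaks, and the lactone bridge leaves as carbon dioxide. O9-C8 rises to a double bond, and C8 then stands between O9 and its former carbonyl oxygen, with a double bond to each. On the carbon side, C6-C2 rises to a double bond, C5-C3 rises to a double bond, and C2-C5 drops to a single bond. The other product is a six-membered carbon ring with two double bonds, and the ester group stands on C6, at one end of that diene.

One level serves throughout, B3LYP-D3(BJ)/def2-SVP, and the energies are electronic; as its zero a barrier has the reactant at its lowest located minimum; nothing was optimised in a solvent model: the gas-phase geometries are kept, and the energy in such a model is computed on them as they are. For this step a barrier of 29.0 kcal/mol in the gas phase stands beside one of 28.1 kcal/mol in a conductor-like polarizable continuum model of toluene, a shift of -0.9 kcal/mol with the change of medium. Across the 400 steps counted in this class, this change of medium moves the barrier by -0.9 kcal/mol in the median; -1.2 kcal/mol to -0.3 kcal/mol covers eight of ten steps; this step belongs to those counted and lies within that span. Where a further step of this class comes in, the class's rule gives that step's barrier in the conductor-like model of toluene as the one in the gas phase less 0.9 kcal/mol, in most cases within 0.6 kcal/mol, the farthest that the span runs from its median; such a margin leaves the continuum model's own error aside; with 0.6 kcal/mol of margin on 0.9 kcal/mol, eight cases of ten share the sign of the shift, while its size runs from -1.2 kcal/mol to -0.3 kcal/mol. For the step at hand, 29.0 kcal/mol less 0.9 kcal/mol gives 28.1 kcal/mol, the very value computed in the conductor-like model of toluene, to the tenth; without the 0.9 kcal/mol of the rule the gap is 0.9 kcal/mol.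

How often such an estimate holds was counted on some computed cases of the class; for further cases it may hold less often.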